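Look for the bonds that have to be made and broken, by their atom labels, in `CC(=O)[N-:7][N+:5](C)=[CH2:2].COC[C:8]#[CH:3]>>COC[C:8]1=[CH:3][CH2:2][N:5](C)[N:7]1C(C)=O`. The step drawn here, read from left to right, is a 1,3-dipolar cycloaddition of an azomethine imine to an alkyne. Two bonds form: C2-C3 and N7-C8. Does anything break outright? No: the other two changes are changes of bond order. C2-N5 drops to a single bond, and C3-C8, a triple bond in the alkyne, is a double bond in the product.

Now, what are you starting from? Take the left-hand molecule, `[CH2:2]=[N+:5](C)[N-:7]C(C)=O`, and follow its three reacting atoms: C2, N5 and N7. C2 is a methylene carbon with two hydrogens, double-bonded to N5. N5 carries the positive charge as drawn, bears a methyl group and is bonded to N7. N7 carries the negative charge and bears an acetyl group, attached through its carbonyl carbon.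

What about the other partner, `[CH:3]#[C:8]COC`? It is a terminal alkyne. C3 is the terminal carbon and bears one hydrogen. C8 bears a methoxymethyl group, a methylene linked through oxygen to a methyl. Which alkyne carbon meets which atom? C3 meets the methylene carbon C2, and C8, with its methoxymethyl group, meets N7, the nitrogen with the acetyl group.

And what do you get in `COC[C:8]1=[CH:3][CH2:2][N:5](C)[N:7]1C(C)=O`? A five-membered ring with two neighbouring nitrogens. In that ring C3 keeps its hydrogen and C8 its methoxymethyl group across the C3-C8 double bond, C2 is a ring methylene, N5 keeps its methyl and N7 its acetyl group, and neither nitrogen carries a charge.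

On geometries from B3LYP-D3(BJ)/def2-SVP throughout: electronic energies in the gas phase, with barriers from the separated molecules. This step's barrier reads 6.6 kcal/mol at B3LYP-D3(BJ)/def2-SVP and 11.8 kcal/mol at ωB97M-V/def2-TZVP, a move by +5.2 kcal/mol. The 53 steps of its class computed alike show +4.9 kcal/mol in the median for that change, eight of ten between +4.2 kcal/mol and +6.0 kcal/mol: this step lies inside that span. In eight of ten or more of these steps the class's median, added to the barrier at B3LYP-D3(BJ)/def2-SVP, gave the barrier at ωB97M-V/def2-TZVP to within 1.1 kcal/mol: on a next step of the class computed alike allow for that much. On this step itself 6.6 kcal/mol with the median added gives 11.5 kcal/mol, 0.3 kcal/mol from the 11.8 kcal/mol at ωB97M-V/def2-TZVP: within that allowance; without the median added the miss is 5.2 kcal/mol; this step is itself among the 53 steps counted.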